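`c1ccc([C:9]#[N+:1][CH2-:3])cc1.NC(=O)[CH:6]=[CH2:2]`

Bonds to make in this step: C9-C6 and C3-C2, with none to break outright, in `c1ccc([C:9]#[N+:1][CH2-:3])cc1.NC(=O)[CH:6]=[CH2:2]>>NC(=O)[C@H:6]1[C:9](c2ccccc2)=[N:1][CH2:3][CH2:2]1`. The left partner, `[CH2-:3][N+:1]#[C:9]c1ccccc1`, offers a chain of three atoms: C9, N1 and C3. C9 carries the phenyl ring and has a triple bond to N1. N1 bears the formal plus charge, and C3 is a methylene end with the formal minus charge, joined to N1 by a single bond. The two chain ends are therefore C9 and C3, with N1 in the middle. The right partner, `[CH2:2]=[CH:6]C(N)=O`, brings a carbon-carbon double bond between C6 and C2: C6 bears the carboxamide group and one hydrogen, and C2 is a methylene end.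

Which end goes to which? The labels settle that: C9 bonds to C6, the carbon with the carboxamide group, and C3 bonds to C2, the methylene end. The product is `NC(=O)[C@@H:6]1[CH2:2][CH2:3][N:1]=[C:9]1c1ccccc1`. Count around it: C9, N1, C3, C2, C6 and back to C9, a five-membered ring. N1 is the one ring atom that is no carbon. C6-C2 drops to a single bond. C9 now has a double bond to N1 and still carries the phenyl ring, outside the ring. C3 and C2 are two neighbouring methylene groups in the ring. C6 keeps the carboxamide group and is the stereocentre of the product. The formal charges on N1 and C3 are gone, and the product is neutral as drawn. Neither the phenyl ring nor the carboxamide group has a bond that changes. The step runs through one saddle point, and in its transition state the carbonyl of the carboxamide group is s-cis to the reacting C6-C2 double bond. How high is that saddle point over the complex of the two partners?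

Energies are electronic, at B3LYP-D3(BJ)/def2-SVP; the barrier is counted from the complex of the two partners; each number in a solvent rests on single points at the gas-phase geometries and is set against the gas phase; 0.5 kcal/mol or less counts as about the same. The calculation finds a barrier of 5.9 kcal/mol in the gas phase. The conductor-like model lowers the barrier by 0.6 kcal/mol in acetonitrile and lowers it by 0.3 kcal/mol in toluene: the second counts as about the same as in the gas phase. SMD leaves the barrier unchanged to the tenth of a kcal/mol in acetonitrile and raises it by 0.1 kcal/mol in toluene: both count as about the same as in the gas phase. The two continuum models part most for acetonitrile: SMD gives a barrier 0.6 kcal/mol higher than the conductor-like model. Charges are IAO charges. The labelled atoms are C9, N1 and C3 of the three-atom chain and C6 and C2 of the double bond: C9-C6 and C3-C2 form, and C6-C2 drops to a single bond. At the transition state the labelled atoms bear about as much charge, signs aside, as at the reactant end of the path. Take 100 steps computed alike whose labelled atoms bear about as much charge, signs aside, at the transition state: acetonitrile in the conductor-like model lowers the barrier in 51 of them, leaves it about the same in 33 and raises it in 16; this step is among the 51 with the lower barrier; in SMD acetonitrile leaves this step's barrier about the same.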